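Which bonds have to be made and broken in `FC(F)(F)c1ccc([N:3]=[N+:9]=[N-:8])cc1.CNC(=O)[CH:6]=[CH2:2]>>CNC(=O)[C@H:6]1[N:3](c2ccc(C(F)(F)F)cc2)[N:9]=[N:8][CH2:2]1`? N3-C6 and N8-C2 are the new bonds, and they close a five-membered ring of C6, N3, N9, N8 and C2 in the product. C6-C2 drops to a single bond, and N3-N9 drops to a single bond as well. No bond breaks outright. In the drawn structures, N3 carries the aryl ring with its trifluoromethyl group, C6 carries the amide group, and C2 is the methylene end of the alkene. N9 stands between N3 and N8 on both sides of the arrow.

The step drawn here, read from left to right, is a 1,3-dipolar cycloaddition of an azide to an alkene.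

The saddle point of this step and the minima on both sides were optimised at B3LYP-D3(BJ)/def2-SVP in the gas phase. Every further level named in this discussion is a single point on those geometries. At the saddle point, the amide carbonyl group is s-trans to the reacting C6-C2 double bond, and the reacting atoms form a ring of five atoms. Three questions stay open at this stage. How high is the barrier at the level of the geometries? What does each single point give for the same structures? And what do these levels give for the energy between the two sides of the drawn step?

Unless something else is named, an energy here is an electronic energy at B3LYP-D3(BJ)/def2-SVP in the gas phase, and a barrier is counted from the separated molecules. For this saddle point, the calculation gives a 10.2 kcal/mol barrier in electronic energy above the separated molecules at B3LYP-D3(BJ)/def2-SVP in the gas phase. A first single point on these structures yields a 21.5 kcal/mol barrier in electronic energy above the separated molecules at B3LYP/def2-SVP//B3LYP-D3(BJ)/def2-SVP in the gas phase. A second one yields a 10.4 kcal/mol barrier in electronic energy above the separated molecules at PBE0-D3(BJ)/def2-SVP//B3LYP-D3(BJ)/def2-SVP in the gas phase. The remaining two single points differ from the level of the geometries in basis set as well as in method. One of them comes to a 19.2 kcal/mol barrier in electronic energy above the separated molecules at M06-2X/def2-TZVP//B3LYP-D3(BJ)/def2-SVP in the gas phase. The other comes to an 18.7 kcal/mol barrier in electronic energy above the separated molecules at ωB97X-D/def2-TZVP//B3LYP-D3(BJ)/def2-SVP in the gas phase.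

Now the two sides of the step. The starting value here is a -29.6 kcal/mol reaction energy in electronic energy between the separate, relaxed molecules of the two sides at B3LYP-D3(BJ)/def2-SVP in the gas phase. The first single point gives a -21.2 kcal/mol reaction energy in electronic energy between the separate, relaxed molecules of the two sides at B3LYP/def2-SVP//B3LYP-D3(BJ)/def2-SVP in the gas phase. The second gives a -37.5 kcal/mol reaction energy in electronic energy between the separate, relaxed molecules of the two sides at PBE0-D3(BJ)/def2-SVP//B3LYP-D3(BJ)/def2-SVP in the gas phase. The third comes to a -29.0 kcal/mol reaction energy in electronic energy between the separate, relaxed molecules of the two sides at M06-2X/def2-TZVP//B3LYP-D3(BJ)/def2-SVP in the gas phase. The fourth comes to a -30.1 kcal/mol reaction energy in electronic energy between the separate, relaxed molecules of the two sides at ωB97X-D/def2-TZVP//B3LYP-D3(BJ)/def2-SVP in the gas phase.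

How far, then, does each single point stand from the barrier of the optimisation itself? The answer is taken here in the order used above, one single point at a time. For the first, in electronic energy in the gas phase, the change from B3LYP-D3(BJ)/def2-SVP to B3LYP/def2-SVP//B3LYP-D3(BJ)/def2-SVP raises the barrier, counted from the separated molecules, by 11.3 kcal/mol. For the second, in electronic energy in the gas phase, the change from B3LYP-D3(BJ)/def2-SVP to PBE0-D3(BJ)/def2-SVP//B3LYP-D3(BJ)/def2-SVP moves the barrier, counted from the separated molecules, by 0.2 kcal/mol, which counts as about the same. For the third, in electronic energy in the gas phase, the change from B3LYP-D3(BJ)/def2-SVP to M06-2X/def2-TZVP//B3LYP-D3(BJ)/def2-SVP raises the barrier, counted from the separated molecules, by 9.0 kcal/mol. For the fourth, in electronic energy in the gas phase, the change from B3LYP-D3(BJ)/def2-SVP to ωB97X-D/def2-TZVP//B3LYP-D3(BJ)/def2-SVP raises the barrier, counted from the separated molecules, by 8.5 kcal/mol.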